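`[O:4]=[CH2:9].C1[CH2:2][CH:5]1[NH2:7]`

In the drawn reactants the amino group sits on C5 of a three-membered carbon ring, C5 bears one hydrogen, and the methylene carbon C2 stands next to it in the ring, while in formaldehyde the oxygen O4 is double-bonded to the methylene carbon C9: `[O:4]=[CH2:9].C1[CH2:2][CH:5]1[NH2:7]>>[H]/[N:7]=[CH:5]/C[CH2:2][CH2:9][OH:4]`. In this step a carbon-carbon bond forms, a hydrogen-oxygen bond forms, a carbon-carbon bond breaks, a hydrogen-nitrogen bond breaks, a carbon-nitrogen single bond becomes a double bond and a carbon-oxygen double bond becomes a single bond; the steps of its class, steps that start from two molecules, taken from a public data set and computed anew, all share this pattern of bonds between the same elements. Membership goes by the changing bonds and by which of them share an atom, not by what else the molecules bear; the largest member has 10 non-hydrogen atoms. Cyclopropylamine is a primary amine: N7 carries two hydrogens, one of them H7, and the third ring member is an unlabelled methylene carbon bonded to both C2 and C5. The new bond C9-C2 joins the formaldehyde carbon to the ring methylene, and the ring bond C2-C5 breaks. H7 passes from nitrogen to oxygen: N7-H7 breaks and O4-H7 forms. C5-N7 rises to a double bond and C9-O4 drops to a single bond. At the saddle point the reacting atoms C9, C2, C5, N7, H7 and O4 form a ring of six atoms. The product is an open chain of four carbons, with a hydroxyl group on C9 at one end and, at the other, C5 bearing one hydrogen and doubly bonded to N7, which carries the one remaining hydrogen. Gas phase, electronic energies, barriers from the separated molecules; the geometries come from B3LYP-D3(BJ)/def2-SVP. From B3LYP-D3(BJ)/def2-SVP to ωB97M-V/def2-TZVP this step's barrier goes from 28.2 kcal/mol to 37.3 kcal/mol: by +9.1 kcal/mol. For that change the class's median is +10.1 kcal/mol over 98 steps computed alike; eight of ten lie between +8.2 kcal/mol and +12.1 kcal/mol; this step lies inside that span. Take the barrier at B3LYP-D3(BJ)/def2-SVP of a next step computed alike and add the median of its class; the barrier at ωB97M-V/def2-TZVP should lie within 2.0 kcal/mol of that: the sum lay that near in eight of ten or more of the steps counted. Two distances for this step: 9.1 kcal/mol between its barriers at B3LYP-D3(BJ)/def2-SVP and at ωB97M-V/def2-TZVP as they stand, 1.0 kcal/mol once the median is added (38.3 kcal/mol): the latter is within the allowance. This step belongs to the 98 steps counted.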